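`CC(=O)[C:2]#[N+:9][O-:1].CC(C)(C)[C:6]#[CH:3]`

Five atoms, C2, N9, O1, C6 and C3, make up the ring of reacting atoms at the saddle point of this reaction: `CC(=O)[C:2]#[N+:9][O-:1].CC(C)(C)[C:6]#[CH:3]>>CC(=O)[c:2]1[n:9][o:1][c:6](C(C)(C)C)[cH:3]1`. The left side has two molecules, the nitrile oxide `CC(=O)C#[N+][O-]` and the alkyne `C#CC(C)(C)C`, and the right side has one, `CC(=O)c1cc(C(C)(C)C)on1`. As drawn, from left to right, this step is a 1,3-dipolar cycloaddition of a nitrile oxide to an alkyne.

Take the nitrile oxide. Its chain of reacting atoms runs C2, N9, O1: C2 is joined to N9 by a triple bond, N9 carries the formal positive charge, and O1, at the end of the chain, carries the formal negative charge. C2 has one further neighbour, the carbonyl carbon of an acetyl group, whose oxygen and methyl group stand outside the reacting atoms. Now the alkyne. Its triple bond joins C3 and C6. C3 is the terminal carbon and carries one hydrogen. C6 carries a tert-butyl group, so its neighbour beyond the triple bond is a quaternary carbon with three methyl groups.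

Two bonds form, both between the two molecules. C2-C3 forms, carbon to carbon, joining the acetyl-bearing end of the nitrile oxide to the hydrogen-bearing end of the alkyne. O1-C6 forms, oxygen to carbon, joining the oxygen end of the nitrile oxide to the alkyne carbon with the tert-butyl group. No bond is drawn as breaking. C2-N9 drops to a double bond, and C3-C6 drops to a double bond, so the two triple bonds of the left side are gone on the right. N9-O1 is drawn as a single bond on both sides. The formal charges on N9 and O1 are absent from the drawn product.

The product is an isoxazole, with one five-membered ring. In that ring O1 is bonded to N9 and to C6. C2 carries the acetyl group and is bonded to N9 and C3. C6 carries the tert-butyl group and is bonded to O1 and C3. C3 keeps its hydrogen, the one hydrogen on the ring.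

A bond's progress is the share made of its change in Wiberg bond order from end to end of the path; the energies, electronic, in the gas phase, at B3LYP-D3(BJ)/def2-SVP, count from the complex of the two partners. 10.8 kcal/mol up to the saddle point, -79.2 kcal/mol from end to end of the path. The saddle point has C2-C3 at 2.11 Å (bond order 0.28) and O1-C6 at 2.92 Å (bond order 0.11). On the mean the two forming bonds have come 16% of their way at the saddle point; the 118 steps of its class computed alike show a median of 18%, eight of ten between 16% and 20%: this step lies at the lower edge of that span, within a point of its end. Halved at the median of their reaction energies, -76.2 kcal/mol, these steps show a median of 17% at the saddle points of the more downhill half and of 19% in the other half: in this class the bonds have come less far at the saddle points of the more downhill steps; this step is of the more downhill half. Three classes computed alike, in the order of their median reaction energies, each with that median and with the median of how far the bonds have come at its saddle points: this step's own class, 118 steps: -76.2 kcal/mol, 18%; 434 steps of the kind a 1,3-dipolar cycloaddition of an azide to an alkene: -21.0 kcal/mol, 35%; 128 steps of the kind a loss of dihydrogen from a five-membered ring (a 1,4-elimination across the ring): +10.1 kcal/mol, 47%. Eight of ten or more of the steps of this step's class keep within 2 points of its median; allow for as much on a next step of the class; less far the more downhill that next step is.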